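The forecaster had before it the two drawn structures, the list of bonds that change, and the method and medium to be used. It had no geometry, no energy and no orbital from the calculation. The reaction as drawn is `C[C:2](C)=[CH2:7].[H]/[N:4]=[NH+:5]\[NH-:8]>>C[C:2]1(C)[NH:8][NH:5][NH:4][CH2:7]1`, and partner A is `[H]/[N:4]=[NH+:5]\[NH-:8]`, which bears N4, N5 and N8, and partner B is `[CH2:7]=[C:2](C)C`, which bears C2 and C7. In partner A three nitrogen atoms form a chain, with a formal positive charge on N5 and a formal negative charge on N8. In partner B, C2 bears two methyl groups and C7 is a methylene end. C2-N8 forms and C7-N4 forms, so a ring of five atoms closes, with the carbon that bears the two methyl groups next to N8.

On the barrier, the forecaster reasoned that a dipole of this type lies high in energy relative to its cycloadduct. It thought that the frontier orbitals of the two partners would lie close to each other. The forecaster assumed that partner A is already bent and would need only slight distortion, and it reasoned that partner B would distort just by pyramidalizing its two carbons. From these points a modest climb was expected. The forecaster judged the reaction to be strongly exothermic, so it expected an early transition state in which both forming bonds would still be long. On the two lengths, the forecaster argued that the methyl groups at C2 would keep N8 at a distance, while the unsubstituted C7 could approach N4 more closely. C7-N4 was therefore expected to be the shorter contact, and C2-N8 should be the longer one.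

The geometry comes first. At the saddle point the calculation gives 2.11 Å for C2-N8 and 2.14 Å for C7-N4 at the transition state. To say how far these contacts count as bonds a definition is needed: the bond orders are of Wiberg's kind, in the IAO basis, at B3LYP-D3(BJ)/def2-SVP. On that scale the bond order of C2-N8 at the transition state, 0.40, and that of C7-N4, 0.43, are about the same, and on average the two forming bonds stand at 42% of their change in bond order at the transition state. The calculation also gives a synchronicity of 0.99 at the transition state, and along the path the bonds change in one stage.

For the energies a convention has to be fixed: what follows is electronic energy at M06-2X/def2-TZVP on geometries from B3LYP-D3(BJ)/def2-SVP in the gas phase wherever nothing else is named, with each barrier counted from the complex of the two partners. The calculation gives a 22.5 kcal/mol barrier in electronic energy above the complex of the two partners at M06-2X/def2-TZVP//B3LYP-D3(BJ)/def2-SVP in the gas phase. The ring closure comes with a reaction energy of -29.2 kcal/mol in electronic energy between the minima at the two ends of the path at M06-2X/def2-TZVP//B3LYP-D3(BJ)/def2-SVP in the gas phase. The cost of bringing each partner into its shape at the saddle point is available from a separate analysis, where the 15.8 kcal/mol of electronic energy to distort partner A, the 11.8 kcal/mol of electronic energy to distort partner B and the electronic interaction energy of -14.4 kcal/mol between them add up to the barrier of 13.2 kcal/mol in electronic energy above the separated molecules at B3LYP-D3(BJ)/def2-SVP in the gas phase. As for the orbitals, the gap from the HOMO of partner A to the LUMO of partner B at B3LYP-D3(BJ)/def2-SVP, 6.9 eV, is larger than the gap from the HOMO of partner B to the LUMO of partner A at B3LYP-D3(BJ)/def2-SVP, 5.9 eV.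

The four items can now be taken in turn. On the height of the climb: the blind forecast of 11.0 kcal/mol for the barrier in electronic energy above the complex of the two partners at M06-2X/def2-TZVP//B3LYP-D3(BJ)/def2-SVP in the gas phase came out 11.5 kcal/mol too low. On the place of the saddle point along the path: the blind forecast that the transition state would be early does not hold: this is a central transition state. On the contact at the carbon that bears the methyl groups: the blind forecast of 2.38 Å for C2-N8 at the transition state came out 0.27 Å too long. On the contact at the methylene end: the forecast of 2.18 Å for C7-N4 came out 0.04 Å too long, which counts as a hit.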